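The reaction as drawn is `C/[CH:6]=[CH:5]/[CH:4]=[CH:3]/Cl.FC(F)[CH:9]=[O:2]>>C[C@H:6]1[CH:5]=[CH:4][C@@H:3](Cl)[O:2][C@H:9]1C(F)F`. The diene `C/[CH:6]=[CH:5]/[CH:4]=[CH:3]/Cl` carries a chlorine on C3 and a methyl group on C6, its two end carbons. The aldehyde `[O:2]=[CH:9]C(F)F` carries a difluoromethyl group on C9, the carbon of its carbonyl. The other member uses the aldehyde `[O:2]=[CH:9]c1cc(F)cc(F)c1`, with a 3,5-difluorophenyl group on that same atom. Two bonds form, C6-C9 and C3-O2. The one change in the structures therefore stands directly on a reacting atom.

What should this change do to the barrier? The forecaster reasoned that the difluoromethyl group would withdraw strongly through the sigma framework from its place on C9. It reasoned that this aldehyde would have little stabilization to give up and a strong appetite for attack by the diene terminus. The forecaster thought that the fluorines of the aryl ring would act from remote meta positions. That ring should also conjugate with the carbonyl in the starting aldehyde, and that conjugation would be partly sacrificed as C9 pyramidalizes. The forecaster concluded that the difluoromethyl member would have the lower barrier, and it guessed the size of the gap as well.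

Unless something else is named, barriers are counted from the separated molecules and given in electronic energy, in the gas phase, at ωB97M-V/def2-TZVP//B3LYP-D3(BJ)/def2-SVP. The blind forecast that the difluoromethyl member would have the lower barrier holds: the barrier in electronic energy above the separated molecules at ωB97M-V/def2-TZVP//B3LYP-D3(BJ)/def2-SVP in the gas phase for the 3,5-difluorophenyl member, 23.0 kcal/mol, is higher than that for the difluoromethyl member, 19.5 kcal/mol. On the spacing of the two barriers, the blind forecast of 4.0 kcal/mol for the gap by which the difluoromethyl member would lie below the other, both barriers taken in electronic energy above the separated molecules at ωB97M-V/def2-TZVP//B3LYP-D3(BJ)/def2-SVP in the gas phase, came out 0.5 kcal/mol too large, which counts as a hit. Between the two aldehydes, the barrier in electronic energy above the separated molecules at ωB97M-V/def2-TZVP//B3LYP-D3(BJ)/def2-SVP in the gas phase of the 3,5-difluorophenyl member lies 3.5 kcal/mol above that of the difluoromethyl member.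

What do the two transition states look like? Each is endo, with the reacting atoms in a ring of six atoms. Bond orders are Wiberg bond orders in the IAO basis, at B3LYP-D3(BJ)/def2-SVP.

How far has each bond come? The varied group stands on C9, and the new bond at that atom is C6-C9. The two members are about the same in the mean share of their change in bond order that the two forming bonds have made and the share of its change in bond order that C6-C9 has made, all at the transition state.

Then comes C3-O2, the bond that closes the ring at O2. The share of its change in bond order that C3-O2 has made at the transition state of the 3,5-difluorophenyl member, 39%, is larger than that at the transition state of the difluoromethyl member, 28%. Within the difluoromethyl member, C6-C9 is further along than C3-O2 at the transition state of the difluoromethyl member.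

How evenly do the two forming bonds change? The synchronicity at the transition state of the difluoromethyl member, 0.71, is smaller than that at the transition state of the 3,5-difluorophenyl member, 0.90.

Where does the step end? The difluoromethyl member arrives at `C[C@H]1C=C[C@@H](Cl)O[C@H]1C(F)F` and the 3,5-difluorophenyl member at `C[C@@H]1C=C[C@H](Cl)O[C@@H]1c1cc(F)cc(F)c1`. For the step as a whole, the reaction energy in electronic energy between the separate, relaxed molecules of the two sides at ωB97M-V/def2-TZVP//B3LYP-D3(BJ)/def2-SVP in the gas phase for the difluoromethyl member, -32.3 kcal/mol, is lower than that for the 3,5-difluorophenyl member, -23.4 kcal/mol.

Does the share of C3-O2 at the transition state go along with the barrier in this pair?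

In this pair the lower barrier in electronic energy above the separated molecules at ωB97M-V/def2-TZVP//B3LYP-D3(BJ)/def2-SVP in the gas phase goes with the smaller share of its change in bond order that C3-O2 has made at the transition state.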